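`N#C/N=C1/SCCN1C(=O)c1ccc(-c2cc[c:3]([Br:2])cc2)o1.[Cu:1]<-1([N:5]2CCCC2=[O:6])<-[NH](C)CC[NH:4]1C`

The organic partner is an aryl bromide: Br2 is bonded to C3 of a benzene ring, the para carbon of that ring carries a furan, and the furan bears an amide whose nitrogen lies in a sulfur-containing ring with a cyanoimine on it. It is drawn here with its copper partner, Cu1: `N#C/N=C1/SCCN1C(=O)c1ccc(-c2cc[c:3]([Br:2])cc2)o1.[Cu:1]<-1([N:5]2CCCC2=[O:6])<-[NH](C)CC[NH:4]1C>>[Cu:1]<-1([N:5]2C(CCC2)=[O:6])([Br:2])([c:3]2ccc(cc2)-c2oc(C(N3/C(SCC3)=N\C#N)=O)cc2)<-[NH:4](C)CC[NH]1C`. The step is an oxidative addition of an aryl halide to a neutral copper complex. In the drawing an arrow marks a bond for which the ligand gives both electrons. The coordinates and energies rest on OrbMol v2, a neural network potential. The ligands on Cu1 at the start include dimethylethylenediamine and a deprotonated pyrrolidinone. The diamine forms a ring with Cu1 through both of its nitrogens, each of which carries a methyl group, and the pyrrolidinone is attached through its ring nitrogen, N5. The carbon next to N5 holds the carbonyl oxygen O6, and H4 sits on an amine nitrogen. The two molecules form one complex at the start. The aryl halide is not yet bound to Cu1 at the start, and its approach is part of the climb. In the drawing Cu1-C3 and Cu1-Br2 form while C3-Br2 breaks.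

The forecaster saw the drawing, the kind of step, the method and a note on the starting form, but no number. The forecaster read the copper as an electron-rich, low-valent centre, with the anionic nitrogen N5 pushing up the filled metal orbitals and inviting attack on the carbon-bromine bond. Still, it judged that copper resisted being oxidised further and that the crowded product, with aryl, bromide, amidate and both amine donors on the metal, kept the step hard. It took the para furyl group, tied to the acyl and cyanoimine units, as a mild withdrawing influence that lowered the ring's acceptor orbital and trimmed the barrier a little, while the bromide remained only a fair leaving group with a stronger bond than an iodide. It also reasoned that dispersion and amine hydrogen contacts with the substrate's polar groups stabilised the starting minimum, which added to the climb counted from there. The end, it thought, lay uphill, as the new Cu1-C3 and Cu1-Br2 bonds failed to repay the broken bond and the cost of oxidation, leaving a modest way back. It pictured the saddle point as fairly late, with Cu1-C3 almost formed and C3-Br2 well stretched.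

OrbMol v2 was fitted to ωB97M-V/def2-TZVPD, and a small network taught at this level on similar steps corrected its electronic energies. The complex was taken as a singlet throughout. Zero-point energy is left out of the electronic energies. Barriers are counted from the starting form, in gas-phase electronic energy. The path climbs to a saddle point 17.0 kcal/mol above the start. The barrier is counted from a single conformer and arrangement of the partners, and a lower one may exist. The guess for the barrier, 29.0 kcal/mol, proved 12.0 kcal/mol too high. The step ends 8.3 kcal/mol above its start. The guess of 14.0 kcal/mol for the end minus the start came out 5.7 kcal/mol too high.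

How far has the breaking bond gone at the top? C3-Br2 stands at 2.29 Å at the saddle point, against 1.90 Å in the first minimum and 3.09 Å in the second minimum. The guess of 2.25 Å for C3-Br2 at the saddle was 0.04 Å too short. And what of the new bonds? Cu1-C3 moves from 1.99 Å in the transition state to 1.91 Å in the second minimum. The guess for Cu1-C3 in the transition state, 1.98 Å, turned out 0.01 Å too short. Cu1-Br2 is 2.35 Å in the transition structure and 2.37 Å in the second minimum. What happens to the shape around the metal? The angle C3-Cu1-Br2 is 63° at the saddle and 92° in the second minimum. The angle N5-Cu1-C3 is 91° at the transition state and 79° in the second minimum. Cu1-N5 is 1.97 Å at the saddle point and 1.89 Å in the second minimum. Does the amine hydrogen stay in touch with the carbonyl oxygen along the way? The distance H4···O6 runs from 1.9 Å through 1.8 Å in the transition state to 2.1 Å.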